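A: In `C([CH:9]NCCC1OCC(C)(C)CO1)C(C)C.[CH2:4]=[CH:6]C#N>>C1(C)(COC(CCN[C@@H:9](CC(C)C)[CH2:4][CH:6]C#N)OC1)C`, C9 bears one hydrogen, an isobutyl chain and the amine nitrogen, and it is the radical centre. C4 is the unsubstituted methylene end of the alkene, and C6 bears the cyano group.

B: Which bonds change?

A: C9-C4 forms and C4-C6 drops to a single bond. In the product C6 is the radical centre. As drawn, the step is an addition of a carbon radical to an alkene that bears an acceptor group.

B: What would one expect from these structures?

A: The forecaster reasoned that the nitrogen lone pair would make the radical at C9 strongly nucleophilic. It expected the cyano group to give the alkene a low-lying acceptor orbital. Polar charge transfer should then stabilise the transition state. The forecaster judged the isobutyl chain to be a small penalty. It concluded that the transition state would be early, with a long forming bond.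

B: And the height of the barrier?

A: The forecaster assumed that the two partners would attract each other before reaction. It reasoned that part of this attraction would be lost at the ordered transition state, so the barrier should exceed the intrinsic value.

B: What does the saddle point look like?

A: The optimised structure has C9-C4 measuring 2.32 Å in the transition structure. The forecast of 2.38 Å for C9-C4 was 0.06 Å too long. The product shows C9-C4 of length 1.55 Å at the path's product end. The alkene bond appears as C4-C6 at 1.33 Å at the path's reactant end, C4-C6 at 1.36 Å in the transition state and C4-C6 at 1.49 Å in the path's last minimum.

B: Now the energy. How high is the climb?

A: Energies are gas-phase electronic energy, measured from the partners' complex. Energies and structures rest on OrbMol v2, which is a neural network potential. The calculation returns a 1.0 kcal/mol barrier. The blind forecast of 5.0 kcal/mol for the barrier was 4.0 kcal/mol too high. Just one starting conformer and arrangement of the partners was followed.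

B: Where does the step finish?

A: Its balance is a reaction energy that comes to -20.5 kcal/mol between the two end minima. The potential was built to copy ωB97M-V with def2-TZVPD.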